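Nothing is taken on trust here, so begin with what the drawing itself shows. The reaction as drawn runs `CC(=O)/[CH:8]=[N+:3](/C)[O-:1].C[C:4](C)=[CH:6]CC#N>>CC(=O)[C@H:8]1[N:3](C)[O:1][C@@H:6](CC#N)[C:4]1(C)C`. On the left, C8 carries a carbonyl group and one hydrogen and is double-bonded to N3. N3 holds a methyl group and the formal plus charge, and O1, bonded to N3, holds the formal minus charge. In the second molecule, C4 carries two methyl groups, C6 carries a cyanomethyl group and one hydrogen, and C4 and C6 share the double bond.

As drawn, from left to right, this step is a 1,3-dipolar cycloaddition of a nitrone to an alkene.

Now the right-hand side. C8-C4 and O1-C6 are the two new bonds. C8-N3 drops to a single bond, and C4-C6 drops to a single bond. N3-O1 is drawn single on both sides. The product as drawn holds a ring of five atoms: walk round it from O1 and you meet N3, C8, C4 and C6, then O1 again. The methyl groups stay on C4 and the cyanomethyl group stays on C6. The transition state in this calculation is exo, with the carbonyl group on C8 s-trans to the reacting C8-N3 double bond. The drawing stops there: it gives the connections at both ends and nothing on energy or timing.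

Two conventions need pinning down. Here, the level is B3LYP-D3(BJ)/def2-SVP in the gas phase, the energies are given in electronic energy and a barrier is counted from the complex of the two partners, unless something else is named. Also, by bond order is meant the Wiberg bond order in the IAO basis, by charge the IAO charge.

So how long are C8-C4 and O1-C6 on the way up? 50% of the way along the stretch of the path in which the bonds change, the electronic energy at B3LYP-D3(BJ)/def2-SVP in the gas phase lies 20.7 kcal/mol above the complex of the two partners; C8-C4 measures 2.24 Å (bond order 0.36), O1-C6 measures 2.03 Å (0.38).

Where, then, does the transition state lie? The transition state is reached at 51% of the stretch of the path in which the bonds change.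

How high is it? The climb comes out as a 20.7 kcal/mol barrier in electronic energy above the complex of the two partners at B3LYP-D3(BJ)/def2-SVP in the gas phase. Beside it stands a 23.2 kcal/mol barrier in electronic energy above the complex of the two partners at ωB97M-V/def2-TZVP//B3LYP-D3(BJ)/def2-SVP in the gas phase.

How far have C8-C4 and O1-C6 come at that point? The two forming bonds have made 41% of their change in bond order at the transition state, on average: by that measure (under 40% early, over 60% late) it is central; where it lies on the way, in per cent of the stretch, is another measure.

Is one of the two in front there? O1-C6 and C8-C4 are about equally far along at the transition state.

And along the whole path, does one bond wait for the other? Along the path O1-C6 and C8-C4 change together. Along the path the bonds change in one stage.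

Where exactly is each of the two half changed? O1-C6 is half changed at 57% of the stretch of the path in which the bonds change, and C8-C4 is half changed at 58% of that stretch.

What do C8-C4 and O1-C6 measure further along? 73% of the way along the stretch of the path in which the bonds change, the electronic energy at B3LYP-D3(BJ)/def2-SVP in the gas phase lies 13.5 kcal/mol above the complex of the two partners; C8-C4 measures 1.96 Å (bond order 0.67), O1-C6 measures 1.78 Å (0.69).

The path goes on beyond the point at 73% of that stretch: the energy there is still 30.4 kcal/mol above the minimum at the product end of the path. The calculation gives a -16.9 kcal/mol reaction energy in electronic energy between the minima at the two ends of the path at B3LYP-D3(BJ)/def2-SVP in the gas phase.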